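Student: How high is the barrier for this step, and how long are the two changing bonds at its transition state?

Tutor: Let us begin with what the forecaster could see, and what it could not. It had the structures, the bonds that change, the level, the medium and the question, and it had no number from the calculation. This is the reaction it looked at: `c1c(CC2(C(c3cc4c(cc3)[nH]cc4)=O)C[N:9](CCC[CH2:8][Br:2])C2)cccc1>>C1CC[N+:9]2([CH2:8]1)CC(Cc1ccccc1)(C(=O)c1cc3c([nH]cc3)cc1)C2.[Br-:2]`. The step is a displacement of bromide by an amine of the same chain, which closes a ring. Two changes are listed: N9-C8 forms and C8-Br2 breaks. In the reactant the nitrogen belongs to a four-membered ring. In the product that nitrogen carries a formal positive charge and belongs to two rings.

The forecaster reasoned that charge separation would be the main issue in the gas phase. It argued that a neutral molecule would have to develop an ion pair with nothing to stabilise it. Bromide should be a good leaving group, and the primary carbon should be open to attack. The forecaster thought that bending the chain toward a rear attack would cost energy. The forecaster held that the four-membered ring should make N9 less nucleophilic and that the ketone should weaken it further, but was probably mistaken about the ring, as azetidines are usually no less nucleophilic than ordinary amines. The forecaster judged that the aryl and indole framework might stabilise the developing charge to a small degree. The forecaster expected a late transition state, with much of the charge transferred to the departing bromine. C8-Br2 should therefore be strongly stretched there, and N9-C8 should be clearly longer than a finished bond. It guessed one figure for the barrier and one for each of the two lengths.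

Now to the calculation. Energies and structures are those of a neural network potential named OrbMol v2. Barriers start from the minimum at the start of the path, in gas-phase electronic energy.

The climb comes out as a 24.1 kcal/mol barrier. The blind forecast of 26.0 kcal/mol for the barrier was 1.9 kcal/mol too high. For the overall balance of the step, the computation gives a reaction energy of -0.5 kcal/mol between the two end minima, with the products still together as an ion pair. The barrier belongs to one initial conformer.

Next come the bonds themselves. The reactant shows C8-Br2 at 1.96 Å at the path's reactant end, and the product shows N9-C8 of length 1.50 Å in the path's last minimum. GFN2-xTB yielded the bond orders, of Wiberg's kind. For the forming bond, the saddle point has N9-C8 with a bond order of 0.33 at the saddle and an N9-C8 distance of 2.02 Å at the saddle point. The forecast of 2.07 Å for N9-C8 turned out 0.05 Å too long. The bond to bromine shows C8-Br2 with a bond order of 0.56 and a C8-Br2 distance of 2.49 Å at the transition state. The guess of 2.60 Å for C8-Br2 was 0.11 Å too long. The bond orders put the transition state earlier than the late one that the forecaster expected. The potential was fitted to ωB97M-V with def2-TZVPD.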